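Notes to self on the ketene and the ester aldehyde.

In the ketene `C[C:8](=[C:6]=O)C(C)C`, C8 carries a methyl group and an isopropyl group and is double-bonded to C6, which holds the ketene oxygen. In its partner `COC(=O)[CH:1]=[O:4]`, C1 carries one hydrogen and the methyl ester group and is double-bonded to O4. C8-C1 is a new bond, and C6-O4 is a new bond. C8-C6 drops to a single bond, and C1-O4 drops to a single bond. The product `COC(=O)[C@@H:1]1[O:4][C:6](=O)[C@@:8]1(C)C(C)C` has a four-membered ring with one oxygen in it. C6 keeps the ketene oxygen as a carbonyl, C8 keeps its methyl and isopropyl groups, and C1 keeps its hydrogen and the ester group.

The saddle point between the two sides has the ester carbonyl group s-trans to the reacting C1-O4 double bond. It and the minima on both sides were optimised at B3LYP-D3(BJ)/def2-SVP; each other level here is a single point on those geometries. For these notes, the level is B3LYP-D3(BJ)/def2-SVP in the gas phase and the energies are given in electronic energy, unless something else is named; a barrier is counted from the separated molecules.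

Two questions are open for this one saddle point. What does going to another level do to the barrier of this step? And how high is the barrier at each level?

Shifts first, one functional and then one basis set at a time. Going from B3LYP-D3(BJ)/def2-SVP to ωB97X-D/6-311+G(d,p)//B3LYP-D3(BJ)/def2-SVP, in electronic energy in the gas phase, raises the barrier, counted from the separated molecules, by 5.8 kcal/mol. The next level in line carries the same functional with another basis set, and going from B3LYP-D3(BJ)/def2-SVP to ωB97X-D/def2-TZVP//B3LYP-D3(BJ)/def2-SVP, in electronic energy in the gas phase, raises the barrier, counted from the separated molecules, by 6.6 kcal/mol.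

Now the barriers themselves, beginning with the level of the geometries. The starting value is a 17.2 kcal/mol barrier in electronic energy above the separated molecules at B3LYP-D3(BJ)/def2-SVP in the gas phase. Staying with that functional, the other basis set gives a 16.2 kcal/mol barrier in electronic energy above the separated molecules at B3LYP-D3(BJ)/6-31G(d)//B3LYP-D3(BJ)/def2-SVP in the gas phase. Then the second functional, where the first of its two basis sets gives a 23.0 kcal/mol barrier in electronic energy above the separated molecules at ωB97X-D/6-311+G(d,p)//B3LYP-D3(BJ)/def2-SVP in the gas phase. The other one brings a 23.8 kcal/mol barrier in electronic energy above the separated molecules at ωB97X-D/def2-TZVP//B3LYP-D3(BJ)/def2-SVP in the gas phase.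

What about the whole step, from the two molecules to the ring? The calculation has a -40.6 kcal/mol reaction energy in electronic energy between the separate, relaxed molecules of the two sides at B3LYP-D3(BJ)/def2-SVP in the gas phase. Beside it stands a -40.4 kcal/mol reaction energy in electronic energy between the separate, relaxed molecules of the two sides at B3LYP-D3(BJ)/6-31G(d)//B3LYP-D3(BJ)/def2-SVP in the gas phase. The remaining two entries are a -40.9 kcal/mol reaction energy in electronic energy between the separate, relaxed molecules of the two sides at ωB97X-D/6-311+G(d,p)//B3LYP-D3(BJ)/def2-SVP in the gas phase and a -40.1 kcal/mol reaction energy in electronic energy between the separate, relaxed molecules of the two sides at ωB97X-D/def2-TZVP//B3LYP-D3(BJ)/def2-SVP in the gas phase.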